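Amino groups sit on all three reacting carbons of `N[CH:3]=[O:4].N/[CH:1]=[CH:6]\N>>N[CH:3]1[O:4][CH:1](N)[CH:6]1N`. What changes in this step is this: a carbon-carbon bond forms, a carbon-oxygen bond forms, a carbon-carbon double bond becomes a single bond and a carbon-oxygen double bond becomes a single bond; the class of this step holds steps that start from two molecules, taken from a public data set and computed anew, that share one pattern of such changes with it. In the steps of one class the same bonds change and the same ones share an atom; the members have at most 10 non-hydrogen atoms. The first molecule is formamide, `N[CH:3]=[O:4]`: besides its amino group, C3 carries one hydrogen and is double-bonded to O4, and O4 carries nothing else. The partner, `N/[CH:1]=[CH:6]\N`, is an alkene with C1 and C6 joined by the double bond. Each of these two carbons also carries one hydrogen, and the two amino groups are drawn on the same side of the double bond. C3-C6 forms, joining the carbonyl carbon of formamide to one alkene carbon. O4-C1 forms, joining the carbonyl oxygen to the other alkene carbon. C3-O4 drops to a single bond, and C6-C1 drops to a single bond. At the saddle point, C3, O4, C1 and C6 make up a ring of four atoms. The product, `N[CH:3]1[O:4][CH:1](N)[CH:6]1N`, holds a new four-membered ring of three carbons and one oxygen: O4 now bears C3 and C1, and C3, C1 and C6 each bear one amino group and one hydrogen. Gas phase, electronic energies, barriers from the separated molecules; the geometries come from B3LYP-D3(BJ)/def2-SVP. This step's barrier is 42.1 kcal/mol at M06-2X/def2-TZVP and 41.0 kcal/mol at ωB97M-V/def2-TZVP: it moves by -1.1 kcal/mol. That move has a median of -1.5 kcal/mol in its class (193 steps computed alike) and runs from -2.3 kcal/mol to -0.9 kcal/mol in eight of ten: this step lies inside that span. Take the barrier at M06-2X/def2-TZVP of a next step computed alike and add the median of its class; the barrier at ωB97M-V/def2-TZVP should lie within 0.8 kcal/mol of that: it held in eight of ten or more of these steps. Left as it stands, this step's 42.1 kcal/mol at M06-2X/def2-TZVP lies 1.1 kcal/mol from its barrier at ωB97M-V/def2-TZVP; with the median added the sum reads 40.6 kcal/mol and misses by 0.4 kcal/mol: within the allowance. This step is one of the 193 steps counted.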